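The forecaster saw the structures, the bonds that change, the level, the medium and what was asked, and it saw no number from the calculation. The step as drawn: `CCCc1ccc(-[c:5]2[n:7][s:9][c:8](=O)[o:2]2)s1>>CCCc1ccc([C:5]#[N+:7][S-:9])s1.O=[C:8]=[O:2]`. As drawn, from left to right, this step is a loss of carbon dioxide from a 1,3,4-oxathiazol-2-one to a nitrile sulfide.

Reading the drawing: the five-membered ring runs C5, N7, S9, C8, O2 and back to C5. C5 carries the propyl-substituted thiophene ring, and C8 carries the carbonyl oxygen. Two bonds break, C5-O2 and S9-C8. C8 leaves with O2 as carbon dioxide. In the other fragment C5 is drawn triply bound to N7, and S9 sits at the end with the negative charge.

The forecaster reasoned that S9-C8 was long and weak to begin with. It argued that soft, polarizable sulfur would let that bond stretch well beyond its reactant value. The forecaster judged that C5-O2 was shorter and stronger. It expected only moderate stretching of that bond with the oxygen lone pair delocalized into the carbonyl.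

The forecaster thought conjugation of the propyl-thienyl group with the developing nitrile sulfide would ease the barrier a little. It reasoned that the ring's lost stabilization and the high-energy dipole would still weigh against that. One molecule becoming two was thought to trim the free-energy barrier slightly. The forecaster reasoned that a high-energy product should demand considerable bond stretching on the way to the transition state. It argued that the release of carbon dioxide would keep that point from being truly late. It concluded that the transition state would be central. It guessed one figure for the barrier and one length for each breaking bond.

Now the calculation. Barriers are counted from the reactant at its lowest located minimum; unless something else is named they are given in free energy (harmonic, 1 M), in the gas phase, at ωB97M-V/def2-TZVP//B3LYP-D3(BJ)/def2-SVP. Between the two ends of the path it has a 9.8 kcal/mol reaction energy in free energy (harmonic, 1 M) between the separate, relaxed molecules of the two sides at ωB97M-V/def2-TZVP//B3LYP-D3(BJ)/def2-SVP in the gas phase. For the step itself the calculation gives a barrier of 37.9 kcal/mol in free energy (harmonic, 1 M) above the reactant at its lowest located minimum at ωB97M-V/def2-TZVP//B3LYP-D3(BJ)/def2-SVP in the gas phase. The blind forecast of 31.0 kcal/mol for the barrier in free energy (harmonic, 1 M) above the reactant at its lowest located minimum at ωB97M-V/def2-TZVP//B3LYP-D3(BJ)/def2-SVP in the gas phase was 6.9 kcal/mol too low.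

The saddle point comes with a single imaginary frequency of 418i cm-1. Of the stretching of the two breaking bonds in the imaginary mode, C5-O2 makes up 60%.

On to the breaking bonds. The optimised structures have C5-O2 measuring 1.37 Å at the reactant end of the path and C5-O2 measuring 2.05 Å at the transition state. The forecast of 1.85 Å for C5-O2 was 0.20 Å too short. On the sulfur side the ring offers S9-C8 measuring 1.79 Å at the reactant end of the path, and the saddle point has S9-C8 measuring 2.18 Å at the transition state. The forecast of 2.40 Å for S9-C8 was 0.22 Å too long.

How far have these bonds come by then? By bond order is meant the Wiberg bond order in the IAO basis, by charge the IAO charge, at B3LYP-D3(BJ)/def2-SVP. The bond order of C5-O2 at the transition state, 0.27, is smaller than that of S9-C8, 0.53. Elsewhere in the ring the saddle point has a bond order of 2.19 for C5-N7 at the transition state and a bond order of 1.54 for C8-O2. S9 holds a charge of 0.35 e on S9 at the reactant end of the path, then a charge of 0.11 e on S9 at the transition state. The path has a single stage. Along the path C5-O2 changes before S9-C8. C5-O2 stands at 74% of its change in bond order at the transition state, and S9-C8 stands at 49% of its change in bond order. The two breaking bonds have made 61% of their change in bond order on average. The blind forecast that the transition state would be central does not hold: this is a late transition state.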